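Today you have one pair of starting structures and two ways for them to combine. Here they are: `COC(=O)C[N+:7](=[CH2:6])[O-:1]` and `COC(=O)C[C:8]#[CH:4]`. Read the pair atom by atom. In the molecule on the left, N7 carries a formal positive charge; it has a double bond to the methylene end C6 and a single bond to O1, and O1 carries the formal negative charge. In the molecule on the right, a triple bond joins C8 and C4. C8 bears the side chain with the ester group, and C4 bears a hydrogen.

What can happen between them? C6 and O1 each bond to one end of the triple bond, and a ring of five atoms closes. There lies the fork: which end goes to which? On one path, the substituted carbon ends up at oxygen: `COC(=O)C[N+:7](=[CH2:6])[O-:1].COC(=O)C[C:8]#[CH:4]>>COC(=O)C[N:7]1[CH2:6][CH:4]=[C:8](CC(=O)OC)[O:1]1`. Here C6-C4 forms and O1-C8 forms, and the product is `COC(=O)C[N:7]1[CH2:6][CH:4]=[C:8](CC(=O)OC)[O:1]1`. On the other path, the substituted carbon ends up at carbon: `COC(=O)C[N+:7](=[CH2:6])[O-:1].COC(=O)C[C:8]#[CH:4]>>COC(=O)C[N:7]1[CH2:6][C:8](CC(=O)OC)=[CH:4][O:1]1`. Now C6-C8 forms and O1-C4 forms, and the product is `COC(=O)C[N:7]1[CH2:6][C:8](CC(=O)OC)=[CH:4][O:1]1`. Notice what the two have in common. C6-N7 drops to a single bond on both paths, and in each product C4 and C8 are joined by a double bond. Notice too what differs: C8 is bonded to O1 in one product and to C6 in the other.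

So what do you want to know? How long are the forming bonds at each transition state? How high is each barrier, counted from the same zero? And what separates the two transition states?

Walk along the path with the substituted carbon at oxygen. The saddle point shows C6-C4 at 2.19 Å and O1-C8 at 2.19 Å at the transition state of the substituted carbon at oxygen path. Now walk along the other one. There the optimised structure has C6-C8 at 2.23 Å and O1-C4 at 2.13 Å at the transition state of the substituted carbon at carbon path.

Those are distances. What about energies? You need the convention here: unless something else is named, an energy here is an electronic energy at ωB97M-V/def2-TZVP on geometries from B3LYP-D3(BJ)/def2-SVP in the gas phase and a barrier is counted from the separated molecules. With that in hand, how high are the two barriers? Going from the substituted carbon at oxygen path to the substituted carbon at carbon path raises the barrier in electronic energy above the separated molecules at ωB97M-V/def2-TZVP//B3LYP-D3(BJ)/def2-SVP in the gas phase by 1.6 kcal/mol, from 8.0 kcal/mol to 9.6 kcal/mol. What does that gap mean for the pair? The substituted carbon at oxygen path is favoured over the substituted carbon at carbon path, of the paths computed.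

Now compare the two transition states, one question at a time. You need one definition: by bond order is meant the Wiberg bond order in the IAO basis, at B3LYP-D3(BJ)/def2-SVP. How far have the forming bonds come? The mean share of their change in bond order that the two forming bonds have made at the transition state of the substituted carbon at oxygen path, 30%, and that at the transition state of the substituted carbon at carbon path, 30%, are about the same. How evenly are the two forming bonds advancing? The synchronicity at the transition state of the substituted carbon at carbon path, 0.94, is larger than that at the transition state of the substituted carbon at oxygen path, 0.87. And on the path with the substituted carbon at carbon, how do C6-C8 and O1-C4 stand against each other? C6-C8 and O1-C4 are about equally far along at the transition state of the substituted carbon at carbon path. Where do the transition states stand between the starting molecules and the products? The transition state is early in both paths.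

Turn now to the other end of each path, the two products. The reaction energy in electronic energy between the separate, relaxed molecules of the two sides at ωB97M-V/def2-TZVP//B3LYP-D3(BJ)/def2-SVP in the gas phase on the substituted carbon at oxygen path, -57.0 kcal/mol, is lower than that on the substituted carbon at carbon path, -55.5 kcal/mol. One more pair of barriers remains for you to set beside the first, from the method that gave the geometries. The barrier in electronic energy above the separated molecules at B3LYP-D3(BJ)/def2-SVP in the gas phase on the substituted carbon at carbon path, 2.8 kcal/mol, is higher than that on the substituted carbon at oxygen path, 1.6 kcal/mol.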